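`C[CH:4]([CH3:8])[S@:1](C)=[N:7]C(=O)c1ccncc1`

A: Sulfur S1 carries a methyl group, the carbon C4 and a double bond to N7. C4 carries a methyl group and C8, and C8 bears H8. N7 carries a carbonyl group joined to a pyridine ring. As drawn, the step is `C[CH:4]([CH3:8])[S@:1](C)=[N:7]C(=O)c1ccncc1>>C[CH:4]=[CH2:8].C[S:1][NH:7]C(=O)c1ccncc1`.

B: Which bonds must change?

A: H8-N7 forms, H8-C8 breaks and C4-S1 breaks, while C8-C4 rises to a double bond. S1 stays bound to N7, and that link is drawn single on the right. The step drawn here, read from left to right, is a syn elimination of a sulfilimine over five centres, the nitrogen taking the beta hydrogen, giving an alkene and a sulfenamide.

B: What would someone holding only the structures look for?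

A: The forecaster reasoned that N7 would act as the internal base and pick up H8 from C8. The forecaster argued that the acyl group would temper the basicity of N7 and raise the barrier. The branching at C4 should help, and stretching C4-S1 should cost little.

B: And the sequence within the step?

A: The forecaster reasoned that N7 would engage H8 first, and that partial carbanion character at C8 would then push S1 off C4. The transition state should sit midway between the two ends, with bond making and bond breaking both under way but neither complete. One continuous stage through one saddle was expected, with no intermediate.

B: Which conventions apply to the numbers from here on?

A: Here the level is B3LYP-D3(BJ)/def2-SVP in the gas phase, energies are told in electronic energy and a barrier is measured from the minimum at the reactant end of the path, save where something else is named. By bond order is meant the Wiberg bond order in the IAO basis, by charge the IAO charge.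

B: Where do H8, C8 and S1 stand at the first point of the stretch?

A: 4% of the way along the stretch of the path in which the bonds change, the electronic energy at B3LYP-D3(BJ)/def2-SVP in the gas phase lies 11.7 kcal/mol above the minimum at the reactant end of the path; H8-N7 measures 2.03 Å (bond order 0.05), H8-C8 measures 1.10 Å (0.90), C4-S1 measures 1.96 Å (0.81).

B: Where does the transition state lie?

A: 60% of the stretch of the path in which the bonds change lies before the transition state. The blind forecast that the transition state would be central holds: early or late is judged here by the bond orders: on average the three forming and breaking bonds have come 48% of their way at the transition state (early under 40%, late over 60%), which makes it central; the place on the way, in per cent of the stretch, is a second measure.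

B: How do the two bonds at H8 behave along the path?

A: Along the path H8-C8 and H8-N7 change together.

B: And the sequence of H8-N7 and C4-S1?

A: The blind forecast that H8-N7 would change before C4-S1 along the path stays open: the calculation does not settle it.

B: How many stages does the path run through?

A: The forecast that the path would run in one stage holds: the path has a single stage.

B: How high is the climb?

A: The calculation gives a barrier of 35.0 kcal/mol in electronic energy above the minimum at the reactant end of the path at ωB97M-V/def2-TZVP//B3LYP-D3(BJ)/def2-SVP in the gas phase. Beside it stands a barrier of 24.7 kcal/mol in electronic energy above the minimum at the reactant end of the path at B3LYP-D3(BJ)/def2-SVP in the gas phase. The blind forecast of 24.0 kcal/mol for the barrier in electronic energy above the minimum at the reactant end of the path at B3LYP-D3(BJ)/def2-SVP in the gas phase lies 0.7 kcal/mol under the calculated value and counts as a hit.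

B: What do H8, C8 and S1 look like at the last point of the stretch?

A: 100% of the way along the stretch of the path in which the bonds change, the electronic energy at B3LYP-D3(BJ)/def2-SVP in the gas phase lies 5.3 kcal/mol above the minimum at the reactant end of the path; H8-N7 measures 1.03 Å (bond order 0.84), H8-C8 measures 1.99 Å (0.05), C4-S1 measures 2.78 Å (0.07). The point at 100% of that stretch is not the path's end: its energy stands 10.7 kcal/mol above the minimum at the product end of the path. The step has a reaction energy that comes to -5.4 kcal/mol in electronic energy between the minima at the two ends of the path at B3LYP-D3(BJ)/def2-SVP in the gas phase.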